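`CCOC[C:5](COCC)=[O+:2][O-:7].[OH2:3]`

The bonds to be made and broken, C5-O3, O7-H3 and O3-H3, are all in this drawing: `CCOC[C:5](COCC)=[O+:2][O-:7].[OH2:3]>>CCOC[C:5](COCC)([O:2][OH:7])[OH:3]`. The step drawn here, read from left to right, is an addition of the O-H bond of a single water or alcohol molecule across a carbonyl oxide, computed in the gas phase.

Two molecules stand on the left. One is the carbonyl oxide: C5 is double-bonded to O2, O2 carries a formal plus charge, and O7, bonded to O2, carries a formal minus charge. C5 bears two identical ethoxymethyl groups, each a methylene carbon joined to an ether oxygen with an ethyl group on it. The other molecule is water, with O3 as its oxygen and H3 as one of its two hydrogens.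

One molecule stands on the right. The new C5-O3 bond puts a hydroxy group on C5. The O3-H3 bond breaks, and H3 is now held by the new O7-H3 bond. O2, O7 and H3 make up a hydroperoxy group on C5. C5-O2 drops to a single bond, and the formal plus charge on O2 and the formal minus charge on O7 are both gone. C5 has three neighbours on the left and four on the right; two of the four are oxygen atoms, O2 and O3. The two new bonds lie at the two ends of the C5-O2-O7 chain, with C5 taking the oxygen of water and O7 taking the hydrogen.

Both reaction energies are differences between the separate, relaxed molecules of the two sides, product side less reactant side; the class is one in which two molecules become one; geometries, harmonic frequencies and energies are all computed at B3LYP-D3(BJ)/def2-SVP in the gas phase; 298.15 K, every species an ideal gas at 1 atm. The correction of this step is +16.9 kcal/mol: its reaction energy is -51.2 kcal/mol in electronic energy and -34.3 kcal/mol in free energy. Two molecules end as one, so free motion has turned into vibration: the entropy term alone comes to +13.0 kcal/mol; the rest of the correction, +3.9 kcal/mol, is zero-point energy and thermal enthalpy. Class aside, over 22,021 computed steps in which two molecules become one, none larger than 28 non-hydrogen atoms, the middle one of the corrections is +18.1 kcal/mol; four in five stay between +16.1 kcal/mol and +19.7 kcal/mol; so a step of no known class is estimated by its electronic reaction energy plus 18.1 kcal/mol, with 2.0 kcal/mol as the margin. The margin is too narrow for some kinds of joining, though, whose correction is only about 15 kcal/mol. Set apart as this class, 95 counted steps show a median correction of +15.4 kcal/mol, with +13.6 kcal/mol to +16.6 kcal/mol for four in five; the step told here stands over that range. To estimate the reaction energy in free energy of a further step of this class, add 15.4 kcal/mol to its electronic reaction energy and allow 1.8 kcal/mol, as far as that range reaches from the median; the margins told here describe the correction's spread, not the reaction energy's accuracy. Worked on this step, the rule by the count of molecules gives -33.1 kcal/mol; computed: -34.3 kcal/mol; 1.2 kcal/mol apart, inside the count's margin of 2.0 kcal/mol. Worked with the class's median, -51.2 kcal/mol plus 15.4 kcal/mol comes to -35.8 kcal/mol, 1.5 kcal/mol from the computed -34.3 kcal/mol, inside the class's margin of 1.8 kcal/mol; on this step the rule by the count of molecules is the closer of the two; a step beyond the end of the class's range that lies nearer the median can still lie inside the class's margin, which is that range's longer side.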